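A: In `Fc1c(F)c(F)c(N2CC[C:4](=[O+:3][O-:5])[CH2:7]C2)c(F)c1F>>Fc1c(F)c(F)c(N2CC[C:4]([O:3][OH:5])=[CH:7]C2)c(F)c1F`, H7-O5 has to form and H7-C7 has to break. As drawn, from left to right, this step is a 1,4-shift of a hydrogen from the syn alkyl group of a carbonyl oxide to its end oxygen.

B: What else changes in the drawing, and what sits around the reacting atoms?

A: C4-O3 drops to a single bond and C7-C4 rises to a double bond. The ring is six-membered and its nitrogen carries a pentafluorophenyl group. C4 is a ring carbon bearing the chain of two oxygens. O3 has the formal positive charge and the end atom O5 has the formal negative one. C7 is a ring methylene next to C4, and one further methylene separates C7 from the nitrogen. The two oxygens stay joined and end as a hydroperoxy group on C4.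

B: That moves one hydrogen from C7 to O5. How long are the two bonds at the saddle point?

A: The optimised transition state has 1.40 Å for H7-O5 and 1.33 Å for H7-C7 at the transition state. The two ends of the path have H7-C7 at 1.11 Å at the reactant end of the path and H7-O5 at 0.97 Å at the product end of the path.

B: Lengths alone leave the progress open. How far has each bond come, and which of the two has come further?

A: The charges are IAO charges and the bond orders are of Wiberg's kind, in the IAO basis, at B3LYP-D3(BJ)/def2-SVP. H7-O5 has made 40% of its change in bond order at the transition state, and H7-C7 has made 44% of its change in bond order. At the transition state, H7-C7 and H7-O5 are about equally far along.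

B: Where does that place the transition state between reactant and product, and is there any intermediate stop on the way?

A: The transition state is central, and the path runs in one stage.

B: What about the two bonds of the ring carbon C4 at that point?

A: The saddle point holds a bond order of 1.30 for C7-C4 at the transition state and a bond order of 1.33 for C4-O3.

B: Does H7 give up electrons as it travels between C7 and O5?

A: The calculation has a charge of 0.16 e on H7 at the reactant end of the path and a charge of 0.24 e on H7 at the transition state. The receiving oxygen has a charge of -0.46 e on O5 at the reactant end of the path and a charge of -0.40 e on O5 at the transition state.

B: Which motion carries the molecule across the saddle point?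

A: The transition state has a single imaginary frequency of 1513i cm-1, and of the stretching of the two forming and breaking bonds in the imaginary mode, H7-O5 makes up 63%.

B: Now the energies. How high is the barrier?

A: Unless something else is named, an energy here is an electronic energy at ωB97M-V/def2-TZVP on geometries from B3LYP-D3(BJ)/def2-SVP in the gas phase and a barrier is counted from the minimum at the reactant end of the path. For this hydrogen shift the climb comes out as a barrier of 13.9 kcal/mol above the minimum at the reactant end of the path, in electronic energy at ωB97M-V/def2-TZVP//B3LYP-D3(BJ)/def2-SVP in the gas phase.

B: And where does the step end?

A: It closes with a reaction energy that comes to -22.2 kcal/mol between the minima at the two ends of the path, in electronic energy at ωB97M-V/def2-TZVP//B3LYP-D3(BJ)/def2-SVP in the gas phase.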